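Start with the groups on the reacting atoms in `[CH2:1]=[O+:7][O-:6].Clc1ccccc1C[OH:8]>>Clc1ccccc1C[O:8][CH2:1][O:7][OH:6]`. The left-hand partner `[CH2:1]=[O+:7][O-:6]` is a chain of three atoms: C1 is a methylene end with two hydrogens and no other substituent, double-bonded to O7, which carries the formal plus charge and is singly bonded to O6, which carries the formal minus charge. The other partner `[OH:8]Cc1ccccc1Cl` is an alcohol: O8 holds H8 and sits on a methylene carbon, and that carbon stands on a benzene ring with a chlorine on the neighbouring ring carbon. As drawn, from left to right, this step is an addition of the O-H bond of a single water or alcohol molecule across a carbonyl oxide, computed in the gas phase. On the right stands one molecule, `[OH:6][O:7][CH2:1][O:8]Cc1ccccc1Cl`, with no formal charges. C1-O8 is a new bond, linking the alcohol oxygen to the methylene carbon of the former partner. O8-H8 breaks, and H8 passes from O8 to O6, where O6-H8 forms. C1-O7 drops to a single bond, and the formal charges on O7 and O6 are gone. C1 now carries two oxygens, O8 and O7, beside its two hydrogens, and the new chain runs from the benzylic carbon through O8, C1, O7 and O6 to H8, ending in a hydroperoxide group. Both levels are run on one set of geometries, from B3LYP-D3(BJ)/def2-SVP; the energies are electronic, in the gas phase; a reaction energy is the difference between the separate, relaxed molecules of the two sides. At M06-2X/def2-TZVP this step's reaction energy is -57.3 kcal/mol; at ωB97M-V/def2-TZVP it is -55.6 kcal/mol: a shift of +1.7 kcal/mol. In this class, with 95 steps counted, the same change of level shifts the reaction energy by +1.6 kcal/mol in the median, by +0.5 kcal/mol to +2.2 kcal/mol in eight of ten; this step is among those counted and lies inside that span. With a further step of this class in hand, its reaction energy at M06-2X/def2-TZVP plus 1.6 kcal/mol stands for the one at ωB97M-V/def2-TZVP; 1.1 kcal/mol is the margin, that span's farthest reach from its median; what the margin covers is the shift's spread among the counted steps, not the error of either level. For this step the rule yields -57.3 kcal/mol plus 1.6 kcal/mol, that is -55.7 kcal/mol; the value computed at ωB97M-V/def2-TZVP is -55.6 kcal/mol, 0.1 kcal/mol away, inside the margin.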